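`C[C:3]1(C)[CH:7]=[CH:9][CH:6]=[C:1](c2ccc(C#N)cc2)[S:5]1>>C[C:3](C)=[CH:7]/[CH:9]=[CH:6]\[C:1](c1ccc(C#N)cc1)=[S:5]`

`CCO[C:1]1=[CH:6][CH:9]=[CH:7][C:3](C)(C)[S:5]1>>CCO[C:1](/[CH:6]=[CH:9]\[CH:7]=[C:3](C)C)=[S:5]`

The pair shown is made of two reactions of a single class: from left to right as drawn, a six-electron ring opening of a 2H-thiopyran, in which the bond from sulfur to the saturated ring carbon breaks, to an open-chain thiocarbonyl compound with a cis middle double bond each time.

Same in both members: a six-membered ring holding one sulfur stands on the left-hand side, and an open chain ending in a thiocarbonyl group stands on the right. Labels, for my own use later, apply to both. Around the ring on the left the atoms run S5, C3, C7, C9, C6, C1 and back to S5, with C3 the saturated carbon carrying two methyl groups, and with double bonds at C7-C9 and C6-C1. On the right the chain runs from C3 to S5 in the same atom sequence, with the two methyl groups at one end and the sulfur at the other.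

Now the bond changes, told once for both. S5-C3 breaks, so the ring is open. S5-C1 rises to a double bond, and so do C3-C7 and C9-C6. C7-C9 drops to a single bond, and C6-C1 drops to a single bond.

The one changed group sits on C1, directly on an atom whose bonds change, on both sides. On the left, C1 is the ring carbon bonded to S5 and C6; on the right, it is the thiocarbonyl carbon. The 4-cyanophenyl member joins C1 to a carbon of a benzene ring, with the cyano group at the para position, removed from the reacting atoms. The ethoxy member joins C1 to an oxygen, and that oxygen carries the ethyl group.

The four reaction energies are electronic energies, computed for the gas phase; either member's reaction energy is a difference between the reactant and the product, each at its lowest located minimum: right-hand side less left-hand side; at neither level is a structure relaxed again: reactants and products stand as optimised at B3LYP-D3(BJ)/def2-SVP; two reaction energies within 1.0 kcal/mol of each other are too close to call; otherwise the more negative one is named as the lower.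

The reaction energies at B3LYP/def2-SVP are 8.6 kcal/mol (the 4-cyanophenyl member) and -5.0 kcal/mol (the ethoxy member); the ethoxy member's reaction energy is the lower of the two, by 13.6 kcal/mol.

At B3LYP-D3(BJ)/def2-SVP the 4-cyanophenyl member shows a reaction energy of 12.5 kcal/mol, the ethoxy member one of -1.3 kcal/mol; the two differ by 13.8 kcal/mol, with the ethoxy member the lower.

The difference, the ethoxy member's reaction energy less the 4-cyanophenyl member's, is what a formal exchange would cost or give: the ethoxy member's reaction forwards together with the 4-cyanophenyl member's backwards.

Putting B3LYP-D3(BJ)/def2-SVP in place of B3LYP/def2-SVP shifts the 4-cyanophenyl member's reaction energy by +3.9 kcal/mol and the ethoxy member's by +3.7 kcal/mol; the difference was -13.6 kcal/mol and becomes -13.8 kcal/mol: a change of 0.2 kcal/mol.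

Within the class (263 counted pairs from 242 reactions), the median sizes are 3.0 kcal/mol for the shift of a reaction energy and 0.3 kcal/mol for the change of a difference; in eight pairs out of ten the change stays at 1.5 kcal/mol or less; a lower member is named at B3LYP/def2-SVP in 220 pairs; at B3LYP-D3(BJ)/def2-SVP that member stays lower in 215, gives way in none, and the call is too close in 5; this pair was itself counted.

Given a further pair from this class, the difference at B3LYP/def2-SVP is kept as the estimate at B3LYP-D3(BJ)/def2-SVP, with 1.5 kcal/mol either way covering eight cases out of ten; the lower member stays the lower in 215 of 220 pairs that can be ranked; the 0.3 kcal/mol of a difference compares with 3.0 kcal/mol for a reaction energy on its own: at least double; the accuracy of either level is not what these counts test.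

The rule, applied to this pair, misses by 0.2 kcal/mol, within the 1.5 kcal/mol allowed; the ethoxy member stays the lower member, at B3LYP/def2-SVP and at B3LYP-D3(BJ)/def2-SVP.

How often such an estimate holds was counted on some computed cases of the class; for further cases it may hold less often.

The reaction energies are better taken from ωB97M-V/def2-TZVP, which on the same geometries gives +19.1 kcal/mol for the 4-cyanophenyl member and +5.5 kcal/mol for the ethoxy member. In electronic energy the step for the ethoxy member is therefore uphill, not downhill.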